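Groups on the reacting atoms, read off `C[SiH:8](C)[O:7]/[CH:2]=[CH:1]\[C:6](C(F)(F)F)=[O:5]>>C[SiH:8](C)[O:5]/[C:6](C(F)(F)F)=[CH:1]\[CH:2]=[O:7]`: on the left, O7 carries the dimethylsilyl group, with Si8 bearing two methyl groups and one hydrogen. O7 is also bonded to C2, so the silicon sits on an enol oxygen. C2 bears one hydrogen and is double-bonded to C1, which bears one hydrogen as well. C1 is joined by a single bond to C6, the ketone carbon, whose carbonyl oxygen is O5 and whose other substituent is a trifluoromethyl group. Across the C1-C2 double bond, O7 and C6 stand cis as drawn. As drawn, from left to right, this step is a 1,5-shift of a silyl group between the two oxygens of a silyl enol ether of a 1,3-dicarbonyl compound.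

The atoms to follow run Si8, O7, C2, C1, C6, O5 along an open chain, with three carbons between the two oxygens. Neither molecule contains a ring as drawn. The O5-Si8 bond forms and the O7-Si8 bond breaks, while the silicon keeps its two methyl groups and its hydrogen. Along the carbon chain, the bonds change order in turn: C2-O7 rises to a double bond, C1-C2 drops to a single bond, C6-C1 rises to a double bond, and O5-C6 drops to a single bond. The trifluoromethyl group stays on C6, and each of C1 and C2 keeps its hydrogen.

New in the product are the silyl enol ether at O5, on the carbon bearing the trifluoromethyl group, and an aldehyde at C2. O5 and C2 stand cis across the new C6-C1 double bond as drawn.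

Counted from the reactant at its lowest located minimum: electronic energies, gas phase, geometries from B3LYP-D3(BJ)/def2-SVP throughout. The barrier of this step: 10.0 kcal/mol at B3LYP-D3(BJ)/def2-SVP; 10.1 kcal/mol at ωB97M-V/def2-TZVP; the move, +0.1 kcal/mol. Of its class 49 steps are computed alike: for them that move has a median of +0.1 kcal/mol, and eight of ten lie between -0.5 kcal/mol and +0.5 kcal/mol: this step lies inside that span. The class's median move, +0.1 kcal/mol, is small: what counts on a next step of this class computed alike is the allowance: the barrier at B3LYP-D3(BJ)/def2-SVP with the median added came within 0.6 kcal/mol of the barrier at ωB97M-V/def2-TZVP in eight of ten or more of these steps. Tried on this step: 10.1 kcal/mol expected, 10.1 kcal/mol found at ωB97M-V/def2-TZVP: off by 0.0 kcal/mol, inside the allowance.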